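How high is the barrier of this step, and how much does that number change from one level of theory to the next?

Let us start with the drawing, `C1CC[CH:5]=[C:7]([CH:6]=[CH2:4])C1.CC(=O)[C:8]#[CH:9]>>CC(=O)[C:8]1=[CH:9][C@H:5]2CCCC[C:7]2=[CH:6][CH2:4]1`. In the small molecule the acetyl group sits on C8, and C9, at the far end of the triple bond, carries one hydrogen. In the larger molecule C4 is a terminal methylene carbon, doubly bonded to C6. C6 is attached to C7, a carbon of the six-membered ring, and C7 is doubly bonded to C5, a neighbouring ring carbon with one hydrogen. Now read the right-hand side. C4-C8 and C5-C9 are new bonds, so a new six-membered ring closes through C4, C6, C7, C5, C9 and C8. C4-C6 drops to a single bond, C7-C5 drops to a single bond, and C6-C7 rises to a double bond. C8-C9 is drawn triple on the left and double on the right, and the acetyl group stays on C8.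

The step drawn here, read from left to right, is a Diels-Alder reaction with an alkyne as the dienophile. Turning an acyl group about its bond to the alkyne carbon can give more than one saddle point, and only one of them is given here, so its barrier is not shown to be the lowest; in a check of twelve reactions of ester and ketone alkynes (b3lyp-d3bj with def2-svp, three starts each, one group turned) two or three were found, the next about as high as the lowest on ten.

The drawing leaves two questions open. How high does the saddle point lie, and how far does that height depend on the level? The saddle point and the minima on both sides were optimised at B3LYP-D3(BJ)/def2-SVP, and every other level is a single point on those geometries. The setting, unless another is named: electronic energy, B3LYP-D3(BJ)/def2-SVP, the gas phase, with a barrier measured from the separated molecules. For the saddle point, the calculation arrives at a 10.7 kcal/mol barrier in electronic energy above the separated molecules at B3LYP-D3(BJ)/def2-SVP in the gas phase. What do the single points say about it? One of them brings a 15.5 kcal/mol barrier in electronic energy above the separated molecules at M06-2X/6-311+G(d,p)//B3LYP-D3(BJ)/def2-SVP in the gas phase. The remaining one brings an 8.8 kcal/mol barrier in electronic energy above the separated molecules at PBE0-D3(BJ)/def2-SVP//B3LYP-D3(BJ)/def2-SVP in the gas phase.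

What separates the two ends of the step? The optimised minima yield a reaction energy that comes to -71.3 kcal/mol in electronic energy between the separate, relaxed molecules of the two sides at B3LYP-D3(BJ)/def2-SVP in the gas phase. The single point taken up next brings a reaction energy that comes to -67.6 kcal/mol in electronic energy between the separate, relaxed molecules of the two sides at M06-2X/6-311+G(d,p)//B3LYP-D3(BJ)/def2-SVP in the gas phase. The remaining one brings a reaction energy that comes to -81.1 kcal/mol in electronic energy between the separate, relaxed molecules of the two sides at PBE0-D3(BJ)/def2-SVP//B3LYP-D3(BJ)/def2-SVP in the gas phase.

Finally, how far does each barrier stand from the one at the level of the geometries? Taking the levels in the same order, with B3LYP-D3(BJ)/def2-SVP as the reference, M06-2X/6-311+G(d,p)//B3LYP-D3(BJ)/def2-SVP gives a barrier, counted from the separated molecules, that is 4.8 kcal/mol higher, in electronic energy in the gas phase. For the remaining level, with B3LYP-D3(BJ)/def2-SVP as the reference, PBE0-D3(BJ)/def2-SVP//B3LYP-D3(BJ)/def2-SVP gives a barrier, counted from the separated molecules, that is 1.9 kcal/mol lower, in electronic energy in the gas phase.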